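`C[C@H:7](C/[N:1]=[CH:5]\O)[NH:3]N`

The bonds change within a ring of four atoms at the saddle point: N1, C5, N3 and C7. In the reactant `C[C@H:7](C/[N:1]=[CH:5]\O)[NH:3]N` two of its four edges are already bonded and the others are about to be. C7 carries N3, the inner nitrogen of a hydrazine group, and N1 is doubly bonded to C5, the carbon that bears the hydroxyl group. A methylene group links C7 to N1 outside this ring.

What has to happen to reach `C[C@@H:7]1C[N:1]1[C@@H:5](O)[NH:3]N`? N3-C5 forms, C7-N1 forms, and C7-N3 breaks. C5-N1 drops to a single bond. The hydrazine group thus passes from C7 to C5, while N1 takes its place on C7. C7, the methylene carbon and N1 are then joined to one another, so the product holds a ring of three atoms as drawn, with the hydroxyl group and the hydrazine group both on the carbon attached to the ring nitrogen.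

At which level were the structures found? The saddle point and the minima on both sides of it were optimised at B3LYP-D3(BJ)/def2-SVP in the gas phase. The other two levels are single points on those structures.

How are the energies counted? Throughout, barriers are counted from the minimum at the reactant end of the path; unless something else is named they are given in electronic energy, in the gas phase, at B3LYP-D3(BJ)/def2-SVP.

What does going to another level do to the barrier of this step? Set against B3LYP-D3(BJ)/def2-SVP, M06-2X/def2-TZVP//B3LYP-D3(BJ)/def2-SVP raises the barrier, counted from the minimum at the reactant end of the path, by 4.0 kcal/mol, both in electronic energy in the gas phase.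

And the remaining level? Set against B3LYP-D3(BJ)/def2-SVP, ωB97M-V/def2-TZVP//B3LYP-D3(BJ)/def2-SVP raises the barrier, counted from the minimum at the reactant end of the path, by 2.0 kcal/mol, both in electronic energy in the gas phase.

How high, then, is the barrier itself at each of the three levels? In the same order of levels, keeping the structures of the saddle point and of the minima on both sides as B3LYP-D3(BJ)/def2-SVP gave them, the barrier in electronic energy above the minimum at the reactant end of the path in the gas phase is 68.1 kcal/mol at B3LYP-D3(BJ)/def2-SVP, 72.1 kcal/mol at M06-2X/def2-TZVP and 70.1 kcal/mol at ωB97M-V/def2-TZVP.

What of the energy between the two ends of the path? At the level of the geometry the calculation finds a 19.6 kcal/mol reaction energy in electronic energy between the minima at the two ends of the path at B3LYP-D3(BJ)/def2-SVP in the gas phase. The next level yields a 14.3 kcal/mol reaction energy in electronic energy between the minima at the two ends of the path at M06-2X/def2-TZVP//B3LYP-D3(BJ)/def2-SVP in the gas phase. For the remaining level the result is a 15.7 kcal/mol reaction energy in electronic energy between the minima at the two ends of the path at ωB97M-V/def2-TZVP//B3LYP-D3(BJ)/def2-SVP in the gas phase.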